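The forecaster could see the two structures, the bonds that change, the level and the medium, and it could see no number of the calculation. The step as drawn is `CC(C)[N:3]=[N+:9]=[N-:1].C[C:7](C1CC1)=[CH2:4]>>CC(C)[N:3]1[N:9]=[N:1][C@:7](C)(C2CC2)[CH2:4]1`. As drawn, from left to right, this step is a 1,3-dipolar cycloaddition of an azide to an alkene. Partner A is `CC(C)[N:3]=[N+:9]=[N-:1]`, which bears N1, N3 and N9, and partner B is `[CH2:4]=[C:7](C)C1CC1`, which bears C4 and C7.

What do the drawings themselves settle? In partner A the three nitrogens run N3, N9, N1, and N3 bears the isopropyl group. In partner B, C7 bears a methyl group and a cyclopropyl group, and C4 is a methylene end. Two bonds form, N3-C4 and N1-C7, and they close a five-membered ring. N3-N9 drops to a single bond, and C4-C7 drops to a single bond.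

How high should the barrier be? The forecaster reasoned that neither partner was strongly activated and that the interaction would be of the ordinary kind. It expected the methyl and cyclopropyl groups on C7 to resist approach. The forecaster expected this to put the barrier somewhat above that of a simple unsubstituted alkene.

Which new bond should be the long one? The forecaster reasoned that N1 would have to reach C7 and that the two groups there would shield that carbon. It expected N1-C7 to lag and to be long at the transition state. The forecaster expected the open terminal carbon C4 to let N3-C4 run ahead and be shorter.

Where should the saddle point stand between the two ends? The forecaster judged that it would lie roughly midway in geometric terms, neither very reactant-like nor very product-like. The forecaster concluded that the transition state would be central.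

What kind of path does the calculation trace? The path has a single stage.

How long are the new bonds at the saddle point? The optimised structure has N3-C4 at 2.14 Å at the transition state. The forecast of 2.15 Å for N3-C4 came out 0.01 Å too long, which counts as a hit. The same structure has N1-C7 at 2.17 Å. The forecast of 2.38 Å for N1-C7 came out 0.21 Å too long. The finished ring has N3-C4 at 1.46 Å at the product end of the path and N1-C7 at 1.50 Å.

How far have the bonds come? Charges are IAO charges and bond orders are Wiberg bond orders in the IAO basis, at B3LYP-D3(BJ)/def2-SVP. The bond order of N3-C4 at the transition state, 0.34, and that of N1-C7, 0.33, are about the same. Among the bonds already present in the reactants, the saddle point has an N3-N9 bond order of 1.42 at the transition state, a C4-C7 bond order of 1.51 and an N9-N1 bond order of 2.08. On average the two forming bonds stand at 35% of their change in bond order. The blind forecast that the transition state would be central does not hold: the saddle point is early.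

How much charge crosses between the partners? Partner B has given up 0.05 e of charge at the transition state, and partner A has taken up 0.05 e of charge at the transition state. Atom by atom, the path goes from a charge of -0.30 e on N3 at the reactant end of the path to a charge of -0.20 e on N3 at the transition state. On the alkene side it goes from a charge of -0.34 e on C4 at the reactant end of the path to a charge of -0.27 e on C4 at the transition state.

Which pair of frontier orbitals lies closer? The gap from the HOMO of partner B to the LUMO of partner A at B3LYP-D3(BJ)/def2-SVP, 5.9 eV, is smaller than the gap from the HOMO of partner A to the LUMO of partner B at B3LYP-D3(BJ)/def2-SVP, 7.3 eV.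

Now the energies. What follows is electronic energy at ωB97M-V/def2-TZVP on geometries from B3LYP-D3(BJ)/def2-SVP in the gas phase, with each barrier counted from the separated molecules, wherever nothing else is named. The step as a whole comes with a reaction energy of -31.7 kcal/mol in electronic energy between the separate, relaxed molecules of the two sides at ωB97M-V/def2-TZVP//B3LYP-D3(BJ)/def2-SVP in the gas phase.

What does reaching the saddle point cost each partner? The electronic distortion energy of partner A at B3LYP-D3(BJ)/def2-SVP in the gas phase, 22.0 kcal/mol, is larger than that of partner B, 7.8 kcal/mol. Against that cost stands an electronic interaction energy of -14.6 kcal/mol between the two distorted partners at the transition state at B3LYP-D3(BJ)/def2-SVP in the gas phase.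

How high is the climb itself? Level after level on the same structures (the saddle point and the minima on both sides, from B3LYP-D3(BJ)/def2-SVP), the barrier in electronic energy above the separated molecules in the gas phase reads 15.3 kcal/mol at B3LYP-D3(BJ)/def2-SVP, 22.1 kcal/mol at B3LYP/6-31G(d), 18.9 kcal/mol at PBE0-D3(BJ)/def2-TZVP, 23.6 kcal/mol at ωB97X-D/def2-TZVP and 21.4 kcal/mol at ωB97M-V/def2-TZVP. The blind forecast of 22.0 kcal/mol for the barrier in electronic energy above the separated molecules at ωB97M-V/def2-TZVP//B3LYP-D3(BJ)/def2-SVP in the gas phase came out 0.6 kcal/mol too high, which counts as a hit.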